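`Fc1ccc([NH2+:6][BH3-:8])cc1.C/[CH:9]=[N:2]/C`

Two bonds to make, H6-N2 and H8-C9, and two to break, H6-N6 and B8-H8: that is the job in `Fc1ccc([NH2+:6][BH3-:8])cc1.C/[CH:9]=[N:2]/C>>Fc1ccc([NH:6][BH2:8])cc1.C[CH2:9][NH:2]C`. As drawn, from left to right, this step is a transfer of two hydrogens from an amine borane to an imine. What do you have on the left? One molecule is `[BH3-:8][NH2+:6]c1ccc(F)cc1`, a benzene ring with fluorine on one carbon and nitrogen N6 on the carbon opposite. N6 carries H6, one further hydrogen and boron B8, and B8 carries H8 and two further hydrogens; you see a formal plus charge on N6 and a formal minus charge on B8. Its partner is `C/[CH:9]=[N:2]/C`, where C9 bears a methyl group and one hydrogen, N2 bears a methyl group, and C9 and N2 share a double bond. And on the right? In `[BH2:8][NH:6]c1ccc(F)cc1` the ring and its fluorine stand as before, N6 carries one hydrogen, B8 carries two, and neither atom has a formal charge. Which hydrogen goes where? H8 passes from boron to carbon, and H6 passes from one nitrogen to the other. In `C[CH2:9][NH:2]C` you find C9 with two hydrogens, and N2 with the former H6 and its methyl group. C9-N2 drops to a single bond. Electronic energies in the gas phase are used throughout; both levels are run on one set of geometries, from B3LYP-D3(BJ)/def2-SVP; a reaction energy is the difference between the separate, relaxed molecules of the two sides. This step's reaction energy is -30.9 kcal/mol at M06-2X/def2-TZVP and -29.1 kcal/mol at ωB97M-V/def2-TZVP: the reaction energy shifts by +1.8 kcal/mol. Within the class, over 127 counted steps, the median shift is +1.2 kcal/mol and eight of ten fall between +0.8 kcal/mol and +1.6 kcal/mol; among those counted, this step lies over that span. On a further step of the class, the class's rule gives that step's reaction energy at ωB97M-V/def2-TZVP as the one at M06-2X/def2-TZVP plus 1.2 kcal/mol, allowing 0.4 kcal/mol, as far as that span reaches from the median; the margin is on the shift between the two levels alone, not on how accurate either level is. This step by the rule: -30.9 kcal/mol plus 1.2 kcal/mol comes to -29.7 kcal/mol, where ωB97M-V/def2-TZVP gives -29.1 kcal/mol; the difference, 0.6 kcal/mol, is outside the margin.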